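Looking at `C/[CH:2]=[CH:1]\[CH:6]=[O:3].CO/[CH:7]=[CH:9]\C>>CO[C@@H:7]1[O:3][CH:6]=[CH:1][C@@H:2](C)[C@@H:9]1C`, the forecaster thought that O3, C6, C1 and C2 would act as the four-atom component and that C7 and C9 would supply the other two. The step drawn here, read from left to right, is a hetero-Diels-Alder reaction of a heterodiene with an alkene. Partner A is `C/[CH:2]=[CH:1]\[CH:6]=[O:3]`, which bears C1, C2, O3 and C6, and partner B is `C/[CH:9]=[CH:7]\OC`, which bears C7 and C9.

What has to change can be read off the drawing. C2-C9 and O3-C7 form, and the drawn product holds a ring of six atoms. C1-C6 rises to a double bond, while C2-C1, C6-O3 and C9-C7 each drop to a single bond. A methoxy group stands on C7, and methyl groups stand on C2 and C9.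

What would decide the lengths of the two forming bonds? The forecaster reasoned that the methoxy group on C7 would raise the filled orbital of partner B. It reasoned that the main interaction would link this orbital to the empty orbital of partner A. The forecaster expected the largest orbital coefficients on C2 and on C9. The forecaster concluded that bond formation would concentrate on C2-C9 and that O3-C7 would trail it. It expected C2-C9 to be the shorter forming bond and O3-C7 to stay clearly longer.

What would the climb cost? The forecaster reasoned that an uncatalysed addition of this kind would need a barrier of its own above the weakly bound complex. And the look of the transition state? The forecaster pictured forming bonds that would still be long and a ring that would still be open. It inferred that the pi systems would stay largely intact, and it concluded that the transition state would be central.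

Now the questions go to the calculation, one at a time. How long is the forming carbon-carbon bond? The optimised structure has C2-C9 measuring 1.95 Å at the transition state. The forecast of 2.10 Å for C2-C9 is 0.15 Å longer than the calculated value and counts as a hit. And the oxygen end of the ring? The same structure has O3-C7 measuring 2.49 Å. On that distance, the forecast of 2.55 Å for O3-C7 is 0.06 Å longer than the calculated value and counts as a hit. The yardstick for both distances is C2-C9 measuring 1.55 Å at the product end of the path and O3-C7 measuring 1.43 Å.

To compare bonds of different kinds, by bond order is meant the Wiberg bond order in the IAO basis, by charge the IAO charge, at B3LYP-D3(BJ)/def2-SVP. How far has each bond come? One finds C2-C9 with a bond order of 0.53 at the transition state and O3-C7 with a bond order of 0.16. Partner A has C1-C6 with a bond order of 1.39, C2-C1 with a bond order of 1.30 and C6-O3 with a bond order of 1.52. Partner B has C9-C7 with a bond order of 1.35. C2-C9 has made 54% of its change in bond order, and O3-C7 has made 18% of its change in bond order. The two forming bonds have made 36% of their change in bond order on average. The blind forecast that the transition state would be central does not hold: this is an early transition state.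

What has crossed between the partners at this point? Partner B has given up 0.32 e of charge at the transition state. Which pair of frontier orbitals stands closer? The gap from the HOMO of partner A to the LUMO of partner B at B3LYP-D3(BJ)/def2-SVP, 7.8 eV, is larger than the gap from the HOMO of partner B to the LUMO of partner A at B3LYP-D3(BJ)/def2-SVP, 4.0 eV.

What does all of this cost? The level is ωB97M-V/def2-TZVP//B3LYP-D3(BJ)/def2-SVP in the gas phase, the energies are given in electronic energy and a barrier is counted from the complex of the two partners, unless something else is named. Starting from the separated molecules, the climb splits into its parts: the 23.3 kcal/mol of electronic energy to distort partner A, the 12.0 kcal/mol of electronic energy to distort partner B and the electronic interaction energy of -22.9 kcal/mol between them add up to the barrier of 12.4 kcal/mol in electronic energy above the separated molecules at B3LYP-D3(BJ)/def2-SVP in the gas phase. Where does the path end? The whole step comes out as a reaction energy that comes to -30.5 kcal/mol in electronic energy between the minima at the two ends of the path at ωB97M-V/def2-TZVP//B3LYP-D3(BJ)/def2-SVP in the gas phase. How high, finally, is the saddle point above the complex? The calculation arrives at a 23.8 kcal/mol barrier in electronic energy above the complex of the two partners at ωB97M-V/def2-TZVP//B3LYP-D3(BJ)/def2-SVP in the gas phase. The blind forecast of 23.0 kcal/mol for the barrier in electronic energy above the complex of the two partners at ωB97M-V/def2-TZVP//B3LYP-D3(BJ)/def2-SVP in the gas phase lies 0.8 kcal/mol under the calculated value and counts as a hit.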